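`COC(=O)[C:8](C(=O)OC)=[N+:4]=[N-:2].COC(=O)C[C:1]#[CH:9]`

The ring in which the bonds change holds five atoms, C8, N4 and N2 of the diazo compound and C9 and C1 of the alkyne, in the reaction `COC(=O)[C:8](C(=O)OC)=[N+:4]=[N-:2].COC(=O)C[C:1]#[CH:9]>>COC(=O)C[C:1]1=[CH:9][N:2]=[N:4][C:8]1(C(=O)OC)C(=O)OC`. The step drawn here, read from left to right, is a 1,3-dipolar cycloaddition of a diazo compound to an alkyne. In `COC(=O)[C:8](C(=O)OC)=[N+:4]=[N-:2]` the atoms C8, N4 and N2 are joined in a chain, with a formal positive charge on N4 and a formal negative charge on N2. C8 carries two ester groups and no hydrogen. In `COC(=O)C[C:1]#[CH:9]` the atoms C1 and C9 are joined by a triple bond. C9 is the terminal carbon and bears a hydrogen, and C1 bears a methylene group that leads to a third ester group. Each partner brings two ends to the ring: C8 and N2 are the ends of the chain, C1 and C9 the ends of the triple bond. Closing the ring takes two new bonds: C8-C1 forms and N2-C9 forms. In the drawn product C8 holds both of its ester groups and is bonded to C1 and N4, C9 still bears its hydrogen and is bonded to N2, and N2 and N4 are joined by a double bond. C8-N4 drops to a single bond. C1-C9 is drawn as a double bond in the ring. The product carries no formal charges.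

Along the path, each pair of atoms is described by a distance and a bond order, and each point by an energy. Unless something else is named, an energy here is an electronic energy at B3LYP-D3(BJ)/def2-SVP in the gas phase and a barrier is counted from the complex of the two partners. By bond order is meant the Wiberg bond order in the IAO basis, by charge the IAO charge. The pairs to watch are C8 with C1 and N2 with C9, and in the computed path the point at 2% of the stretch of the path in which the bonds change has an electronic energy at B3LYP-D3(BJ)/def2-SVP in the gas phase of 16.2 kcal/mol above the complex of the two partners, with 2.66 Å for C8-C1 (bond order 0.05), 2.46 Å for N2-C9 (0.07). How high does the path climb? The calculation gives a 27.5 kcal/mol barrier at B3LYP-D3(BJ)/def2-SVP in the gas phase, in electronic energy, above the complex of the two partners. Beside it stands a 31.8 kcal/mol barrier at ωB97M-V/def2-TZVP//B3LYP-D3(BJ)/def2-SVP in the gas phase, in electronic energy, above the complex of the two partners. Where on the path does the transition state lie? 38% of the stretch of the path in which the bonds change lies before the transition state. The two forming bonds have made 32% of their change in bond order at the transition state, on average: by that measure (under 40% early, over 60% late) it is early; where it lies on the way, in per cent of the stretch, is another measure. The path runs in one stage. On the other side of the transition state, C8-C1 and N2-C9 are again the bonds to read, and the point at 98% of the stretch of the path in which the bonds change has an electronic energy at B3LYP-D3(BJ)/def2-SVP in the gas phase of 18.0 kcal/mol below the complex of the two partners, with 1.63 Å for C8-C1 (bond order 0.91), 1.49 Å for N2-C9 (1.05). In the calculation, from the point at 98% of that stretch the energy has 11.5 kcal/mol yet to fall to the minimum at the product end of the path. The step has a -29.5 kcal/mol reaction energy at B3LYP-D3(BJ)/def2-SVP in the gas phase, in electronic energy, between the minima at the two ends of the path.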